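`C[CH2:8][OH:9].CC(C)(C)OC[CH:4]=[O:5]>>C[CH:8]=[O:9].CC(C)(C)OC[CH2:4][OH:5]`

`C[CH2:8][OH:9].C1COC(C[CH:4]=[O:5])O1>>C[CH:8]=[O:9].C1COC(C[CH2:4][OH:5])O1`

One class holds both reactions shown: taken from left to right as drawn, either one is an uncatalysed transfer of two hydrogens from an alcohol to a carbonyl group.

The single change between the two reactions is one group on the aldehyde: the tert-butoxy member carries a tert-butoxy group, and the 1,3-dioxolan-2-yl member carries a 1,3-dioxolan-2-yl group, a five-membered ring with two oxygens. On the left-hand side of each reaction stand ethanol and the aldehyde, with its carbonyl group at C4-O5. On the right-hand side stand acetaldehyde, with its carbonyl group at C8-O9, and a primary alcohol, with its hydroxyl group on C4. In both members the right-hand side has two bonds that the left-hand side has not, H8-C4 and H9-O5. Two bonds of ethanol are gone, H8-C8 and O9-H9. C8-O9 rises to a double bond, and C4-O5 drops to a single bond. The changed group stands on the methylene carbon bonded to C4. In the tert-butoxy member, the group's oxygen is bonded to that methylene carbon; in the 1,3-dioxolan-2-yl member, the ring carbon between the two oxygens is. On both sides, the group is attached one carbon away from C4, and it belongs to a different molecule from C8 and O9.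

One definition serves both members: right-hand side less left-hand side, taken between the separate, relaxed molecules of the two sides; neither the kind of energy nor the medium changes: each number is an electronic reaction energy in the gas phase; lower means further towards the negative; at 1.0 kcal/mol or less apart, two reaction energies are too close to call; the same structures, those optimised at B3LYP-D3(BJ)/def2-SVP, are used at both levels.

At B3LYP-D3(BJ)/def2-SVP the reaction energy of the tert-butoxy member is -5.0 kcal/mol and that of the 1,3-dioxolan-2-yl member -4.6 kcal/mol; the two differ by 0.4 kcal/mol: too close to call.

The reaction energies at ωB97M-V/def2-TZVP are -4.7 kcal/mol (the tert-butoxy member) and -3.5 kcal/mol (the 1,3-dioxolan-2-yl member): a difference of 1.2 kcal/mol, and the tert-butoxy member lies lower.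

The difference, the 1,3-dioxolan-2-yl member's reaction energy less the tert-butoxy member's, is what a formal exchange would cost or give: the 1,3-dioxolan-2-yl member's reaction forwards together with the tert-butoxy member's backwards.

As the level changes, the tert-butoxy member's reaction energy shifts by +0.3 kcal/mol, the 1,3-dioxolan-2-yl member's by +1.1 kcal/mol; that takes the difference from +0.4 kcal/mol to +1.2 kcal/mol: a change of 0.8 kcal/mol.

For this class the count runs over 249 pairs, which draw on 225 reactions: one reaction energy shifts by 0.6 kcal/mol and a pair's difference by 0.5 kcal/mol (median sizes); in eight pairs out of ten the difference changes by 1.2 kcal/mol at most; of 157 pairs with a lower member at B3LYP-D3(BJ)/def2-SVP, that member is still the lower at ωB97M-V/def2-TZVP in 139, the other one in none, and the call is too close in 18; this pair was itself counted.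

Looking ahead to the next pair of this class, the difference at B3LYP-D3(BJ)/def2-SVP serves as the estimate at ωB97M-V/def2-TZVP, to within 1.2 kcal/mol eight times out of ten; of the 157 ranked pairs the ranking survives in 139; for a single reaction energy the median shift is 0.6 kcal/mol, above the difference's 0.5 kcal/mol yet under two times that; agreement between the two settings is counted; the accuracy of either level is a separate matter.

In this pair the difference changes by 0.8 kcal/mol, within the rule's 1.2 kcal/mol; at B3LYP-D3(BJ)/def2-SVP no lower member can be named, while at ωB97M-V/def2-TZVP the tert-butoxy member lies lower.

How often such an estimate holds was counted on some computed cases of the class; for further cases it may hold less often.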